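In `COC(=O)[C:2](=[CH2:6])[CH2:8][O:3][C:4]#[N:7]>>COC(=O)[C:2]([CH2:6][N:7]=[C:4]=[O:3])=[CH2:8]`, N7-C6 has to be made and O3-C8 has to be broken. The step drawn here, read from left to right, is a [3,3]-sigmatropic rearrangement of an allylic cyanate or thiocyanate to an isocyanate or isothiocyanate. The reactant is a methyl ester, and its ester group stands on C2. C2 has two further partners: C6, a methylene end joined to it by a double bond, and C8, a methylene joined to it by a single bond. C8 carries O3, O3 carries C4, and C4 ends the chain with a triple bond to N7. These three atoms, O3, C4 and N7, are the cyanate group. The product is an isomer of the reactant. Its new bond N7-C6 hangs the nitrogen on C6, and C2-C6 drops to a single bond. With O3-C8 gone, C8 is the methylene end, and C8-C2 rises to a double bond. C4 now stands between two double bonds: C4-O3 rises to a double bond, and N7-C4, triple in the reactant, is a double bond in the product. N7, C4 and O3 make up an isocyanate group, with O3 as its end atom. At the transition state the reacting atoms form a ring of six: C2, C6, N7, C4, O3 and C8. One set of geometries, optimised at B3LYP-D3(BJ)/def2-SVP, serves both levels; the comparison is of electronic energies in the gas phase; a reaction energy is the difference between the reactant and the product, each at its lowest located minimum. For this step the calculation gives a reaction energy of -32.0 kcal/mol at B3LYP-D3(BJ)/def2-SVP and of -27.6 kcal/mol at ωB97M-V/def2-TZVP; the shift is +4.4 kcal/mol. In this class, with 378 steps counted, the shift has a median of +5.6 kcal/mol, eight of ten from +2.3 kcal/mol to +8.8 kcal/mol; among those counted, this step lies inside that span. Given a further step of the class, its reaction energy at B3LYP-D3(BJ)/def2-SVP plus 5.6 kcal/mol stands for the one at ωB97M-V/def2-TZVP, with a margin of 3.3 kcal/mol, that span's farthest reach from its median; such a margin covers the move from one level to the other and says nothing of the error left at the second. Worked on this step, -32.0 kcal/mol plus 5.6 kcal/mol makes -26.4 kcal/mol, where ωB97M-V/def2-TZVP gives -27.6 kcal/mol; the difference, 1.2 kcal/mol, is inside the margin.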